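Look at what sits at the reacting atoms in `C[S@+:6]([CH2:7][C:1](C1CC1)=[CH2:4])[CH2-:8]>>C[S:6][CH2:8][CH2:4][C:1](C1CC1)=[CH2:7]`. As drawn, from left to right, this step is a [2,3]-sigmatropic rearrangement of an allylic sulfonium or ammonium ylide. What is the reactant? Its sulfur, S6, carries a positive charge and three carbons: a methyl group, the methylene C8 with the negative charge, and the methylene C7. C7 is joined to C1, which bears a cyclopropyl ring and a double bond to the terminal methylene C4. Which bonds change? C4-C8 forms, C7-S6 breaks, C1-C7 rises to a double bond, and C4-C1 drops to a single bond. At the saddle point the reacting atoms form a ring of five atoms. The product is a neutral sulfide: its new carbon-carbon bond links C8 to C4, S6 now bears the methyl group and C8, and C1 bears the cyclopropyl ring and a double bond to the terminal methylene C7. Counted from the reactant at its lowest located minimum: electronic energies, gas phase, geometries from B3LYP-D3(BJ)/def2-SVP throughout. This step's barrier is 2.1 kcal/mol at B3LYP-D3(BJ)/def2-SVP and 3.4 kcal/mol at B3LYP-D3(BJ)/def2-TZVP: it moves by +1.3 kcal/mol. The moves of 67 steps computed alike in its class have the median +1.5 kcal/mol; eight of ten of those steps lie between -0.1 kcal/mol and +2.3 kcal/mol: this step lies inside that span. Here the allowance outweighs the class's median move, +1.5 kcal/mol; on a next step computed alike the B3LYP-D3(BJ)/def2-SVP barrier and the class's median together estimate the barrier that B3LYP-D3(BJ)/def2-TZVP would give, allowance 1.6 kcal/mol: in the class itself that held for eight of ten or more of the steps. This step's own barriers, 2.1 kcal/mol at B3LYP-D3(BJ)/def2-SVP and 3.4 kcal/mol at B3LYP-D3(BJ)/def2-TZVP, differ by 1.3 kcal/mol; after the median is added the sum, 3.6 kcal/mol, stands 0.2 kcal/mol away, within the allowance. This step does not belong to the 67 steps counted.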